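`C=C/[CH:8]=[N+:9](/C)[O-:1].NC(=O)[CH:2]=[CH2:6]>>C=C[C@H:8]1[N:9](C)[O:1][CH2:6][C@H:2]1C(N)=O`

`C/[CH:8]=[N+:9](/C)[O-:1].NC(=O)[CH:2]=[CH2:6]>>C[C@@H:8]1[N:9](C)[O:1][CH2:6][C@@H:2]1C(N)=O`

One class holds both reactions shown: taken from left to right as drawn, either one is a 1,3-dipolar cycloaddition of a nitrone to an alkene.

The vinyl member and the methyl member have the same alkene on the left-hand side, in which a double bond joins C2 and C6 and a carbamoyl group stands on C2. Beside it stands a nitrone whose atoms C8, N9 and O1 are joined in a chain, with a methyl group on N9. The left-hand side of each reaction thus holds two separate molecules, and the nitrone has a double bond C8-N9, a positive formal charge on N9 and a negative one on O1. The right-hand side holds one neutral molecule, a five-membered ring that runs C8, N9, O1, C6, C2 and back to C8. This ring has two bonds that the left-hand side lacks: C8-C2 forms, and O1-C6 forms. C8-N9 drops to a single bond, C2-C6 drops to a single bond, and the formal charges on N9 and O1 are gone. The one group that is changed stands directly on C8, an atom whose bonds change: a vinyl group in the vinyl member, a methyl group in the methyl member. On the left-hand side it sits on the carbon double-bonded to N9; on the right-hand side it sits on the ring carbon joined to N9 and C2.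

Which member has the lower, that is the more negative, reaction energy is said only for differences above 1.0 kcal/mol; the same structures, those optimised at B3LYP-D3(BJ)/def2-SVP, are used at both levels; for both members the reaction energy is taken between the separate, relaxed molecules of the two sides, right-hand side less left-hand side; the four reaction energies are electronic energies, computed for the gas phase.

For the reaction energy at B3LYP/def2-SVP the calculation returns -16.5 kcal/mol for the vinyl member and -21.7 kcal/mol for the methyl member; the two differ by 5.2 kcal/mol, with the methyl member the lower.

Taken at B3LYP-D3(BJ)/def2-SVP, the reaction energy is -24.9 kcal/mol in the vinyl member's case and -29.7 kcal/mol in the methyl member's: a difference of 4.8 kcal/mol, and the methyl member lies lower.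

The methyl member's reaction energy less the vinyl member's equals the energy of an exchange on paper, in which the methyl member's reaction runs forwards and the vinyl member's backwards.

From B3LYP/def2-SVP to B3LYP-D3(BJ)/def2-SVP, -8.4 kcal/mol is the shift of the vinyl member's reaction energy and -8.0 kcal/mol that of the methyl member's: the difference goes from -5.2 kcal/mol to -4.8 kcal/mol, a change of 0.4 kcal/mol.

For this class the count runs over 286 pairs, which draw on 353 reactions: the median sizes are 6.9 kcal/mol for the shift of a reaction energy and 0.7 kcal/mol for the change of a difference; in eight pairs out of ten the change stays at 1.4 kcal/mol or less; a lower member can be named at B3LYP/def2-SVP in 188 pairs: at B3LYP-D3(BJ)/def2-SVP the same member is lower in 165, the other in 2, and the call is too close in 21; this pair was itself counted.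

In the case of one more pair from this class, estimate the difference at B3LYP-D3(BJ)/def2-SVP by the one at B3LYP/def2-SVP; eight times out of ten the two lie within 1.4 kcal/mol; of the 188 ranked pairs the ranking survives in 165; single reaction energies are shifted at least twice as much, 6.9 kcal/mol against 0.7 kcal/mol in the median; what is measured is the change of level, not the error of either level.

In this pair the difference changes by 0.4 kcal/mol, within the rule's 1.4 kcal/mol; at B3LYP/def2-SVP as at B3LYP-D3(BJ)/def2-SVP, the lower reaction energy belongs to the methyl member.

How often such an estimate holds was counted on some computed cases of the class; for further cases it may hold less often.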